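`C[C:1](F)=[C:2]=O.CC(C)[CH:4]=[O:8]>>CC(C)[C@@H:4]1[C@:1](C)(F)[C:2](=O)[O:8]1`

`C[C:1](Cl)=[C:2]=O.CC(C)[CH:4]=[O:8]>>CC(C)[C@H:4]1[C@@:1](C)(Cl)[C:2](=O)[O:8]1`

Each of the two reactions drawn here, read from left to right, is a [2+2] cycloaddition of a ketene with a carbonyl compound to a beta-lactone.

The fluoro member and the chloro member start from the same aldehyde, `CC(C)[CH:4]=[O:8]`, which has an isopropyl group and a hydrogen on its carbonyl carbon C4, with O8 as the carbonyl oxygen. The other partner in each case is a ketene: C2 is the central carbon, double-bonded to its own oxygen and to C1, and C1 carries a methyl group. The same bonds change in both members. C1-C4 forms, joining the end carbon of the ketene to the aldehyde carbon. C2-O8 forms, joining the central ketene carbon to the aldehyde oxygen. C1-C2 drops to a single bond, and C4-O8 drops to a single bond. The one group that differs is the halogen on C1: fluorine in the fluoro member, chlorine in the chloro member. That halogen sits directly on a reacting atom, the carbon that takes on the new bond to C4. The product of each member is a lactone with a four-membered ring of three carbons and one oxygen, and one ring carbon is a carbonyl carbon. In that ring, C1 holds the methyl group and the halogen, and C4 keeps its isopropyl group and its hydrogen.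

Both kinds of energy rest on the geometries computed at B3LYP-D3(BJ)/def2-SVP, and the harmonic frequencies are computed there too; for either member a barrier is the height above the separated molecules; gaps of 1.0 kcal/mol or less are left uncalled; the level B3LYP-D3(BJ)/def2-SVP and the gas phase hold for every barrier here; zero-point-corrected means that the zero-point energy of the harmonic vibrations is added to the electronic energy.

In electronic energy, the fluoro member has a barrier of 12.3 kcal/mol and the chloro member one of 16.3 kcal/mol: the two lie 4.0 kcal/mol apart, and the fluoro member has the lower barrier.

In the zero-point-corrected energy the calculation gives 13.8 kcal/mol for the fluoro member and 17.6 kcal/mol for the chloro member; the fluoro member's is the lower by 3.8 kcal/mol.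

From electronic energy to the zero-point-corrected energy the fluoro member's barrier moves by +1.5 kcal/mol and the chloro member's by +1.3 kcal/mol: the gap (the chloro member's barrier less the fluoro member's) goes from +4.0 kcal/mol to +3.8 kcal/mol and so moves by 0.2 kcal/mol.

Taking the counted pairs of the class together, 461 pairs of 357 reactions, the same change of the kind of energy moves a barrier by 1.6 kcal/mol in the median and a pair's gap by 0.1 kcal/mol, sizes without sign; eight of ten gaps move by 0.3 kcal/mol or less; counted over the 338 pairs whose gap is called in electronic energy: the same order in the zero-point-corrected energy in 333, the other order in none, too close to call in 5; this pair is one of those counted.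

When a further pair of the class is taken up, the estimate of the gap in the zero-point-corrected energy is the gap in electronic energy, to within 0.3 kcal/mol in eight cases of ten; against a gap's 0.1 kcal/mol, a barrier's own median move is 1.6 kcal/mol: twice as much or more; these numbers are on the change of the kind of energy alone, not on how true the harmonic treatment is.

This pair's own move of the gap, 0.2 kcal/mol, lies within the 0.3 kcal/mol of eight in ten; the pair's order holds: the fluoro member has the lower barrier in electronic energy and in the zero-point-corrected energy.

How often such an estimate holds was counted on some computed cases of the class; for further cases it may hold less often.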